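Which bonds does the step `[F:1][C:6][F:8].CC(C)(C(=O)C(F)(F)F)[C:4]#[CH:7]>>CC(C)(C(=O)C(F)(F)F)[C:4]1=[CH:7][C@@:6]1([F:1])[F:8]` make and break, and where does this step stand in its class?

As drawn, from left to right, this step is an addition of a singlet carbene to an alkyne (a cyclopropene forms).

C6-C7 and C6-C4 have to be made, and no bond has to be broken. The left side holds two molecules. The first is difluorocarbene, `[F:1][C:6][F:8]`, whose carbon C6 has two bonds, one to F1 and one to F8, and no other partner. The second is `[CH:7]#[C:4]C(C)(C)C(=O)C(F)(F)F`, a terminal alkyne. Its end atom C7 carries one hydrogen. Its other alkyne carbon, C4, is joined to a carbon that bears two methyl groups and a ketone carbonyl, and the carbonyl carbon in turn bears a trifluoromethyl group. C7-C4 is a triple bond on this side. The right side holds one molecule, `CC(C)(C(=O)C(F)(F)F)[C:4]1=[CH:7][C:6]1([F:1])[F:8]`, a cyclopropene with a three-membered ring. That ring consists of C4, C7 and C6. C6 now has four bonds, to F1, F8, C4 and C7, and it carries no hydrogen. C7-C4 is a double bond on this side, and it lies within the ring.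

Only the level of the energy changes: the geometries are those of B3LYP-D3(BJ)/def2-SVP; by reaction energy is meant the difference between the separate, relaxed molecules of the two sides; all energies are electronic energies in the gas phase. This step's reaction energy is -53.8 kcal/mol at B3LYP/def2-SVP and -57.3 kcal/mol at B3LYP-D3(BJ)/def2-SVP; the shift is -3.5 kcal/mol. Within the class, over 239 counted steps, the median shift is -4.7 kcal/mol, with eight of ten between -7.8 kcal/mol and -3.3 kcal/mol; this step, one of those counted, lies inside that span. For a further step of this class, its reaction energy at B3LYP/def2-SVP less 4.7 kcal/mol stands for the one at B3LYP-D3(BJ)/def2-SVP, give or take 3.1 kcal/mol, as far as that span reaches from the median; such a margin covers the move from one level to the other and says nothing of the error left at the second. This step by the rule: -53.8 kcal/mol less 4.7 kcal/mol comes to -58.5 kcal/mol, where B3LYP-D3(BJ)/def2-SVP gives -57.3 kcal/mol, 1.2 kcal/mol away, inside the margin. On the same geometries the more reliable ωB97M-V/def2-TZVP gives this step a reaction energy of -50.2 kcal/mol.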